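`C/[N:3]=[C:5](/C)[CH:2](N)[N:8](C)C`

Start with the bonds. N8-C5 forms. C2-N3 forms. C2-N8 breaks. C5-N3 is drawn double in the reactant and drops to a single bond in the product. That is the whole ledger.

Now the structures. The reactant is `C/[N:3]=[C:5](/C)[CH:2](N)[N:8](C)C`. N3 carries a methyl group and is doubly bonded to C5. C5 carries a methyl group and is joined to C2. C2 holds an amino group, a hydrogen and the dimethylamino nitrogen N8. I read the product next: `C[N:3]1[C:5](C)([N:8](C)C)[CH:2]1N`. Here N3, C5 and C2 make a three-membered ring. N8, with its two methyl groups, now sits on C5. The amino group stays on C2.

I commit to this reading: the dimethylamino group moves from C2 to the neighbouring carbon C5, and N3 takes the place it leaves at C2. The whole change is written as one step, `C/[N:3]=[C:5](/C)[CH:2](N)[N:8](C)C>>C[N:3]1[C:5](C)([N:8](C)C)[CH:2]1N`.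

At the saddle point the reacting atoms N8, C5, N3 and C2 form a ring of four atoms. The geometry of that saddle point, and of the minima on both sides of it, was optimised at B3LYP-D3(BJ)/def2-SVP in the gas phase. Every other level is a single point on those geometries.

What is open? How high is the barrier at the geometry's own level? What do the other levels give for the same saddle point? What does the product cost against the reactant?

I need a convention for the energies: barriers are counted from the minimum at the reactant end of the path; unless something else is named they are given in electronic energy, in the gas phase, at B3LYP-D3(BJ)/def2-SVP.

The barriers come now. In the calculation, on the geometries optimised at B3LYP-D3(BJ)/def2-SVP, the saddle point's and those of the minima on both sides, the barrier in electronic energy above the minimum at the reactant end of the path in the gas phase comes to 63.2 kcal/mol at B3LYP-D3(BJ)/def2-SVP, 68.2 kcal/mol at M06-2X/def2-TZVP and 66.9 kcal/mol at ωB97M-V/def2-TZVP.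

I turn to the reaction energies, in the same order of levels. For the geometry's own level I note a reaction energy in electronic energy between the minima at the two ends of the path at B3LYP-D3(BJ)/def2-SVP in the gas phase that comes to 9.8 kcal/mol. The next entry is a reaction energy in electronic energy between the minima at the two ends of the path at M06-2X/def2-TZVP//B3LYP-D3(BJ)/def2-SVP in the gas phase that comes to 7.5 kcal/mol. The third entry is a reaction energy in electronic energy between the minima at the two ends of the path at ωB97M-V/def2-TZVP//B3LYP-D3(BJ)/def2-SVP in the gas phase that comes to 8.5 kcal/mol.

What remains is how the barrier shifts against the geometry's own level. Going from B3LYP-D3(BJ)/def2-SVP to M06-2X/def2-TZVP//B3LYP-D3(BJ)/def2-SVP, in electronic energy in the gas phase, raises the barrier, counted from the minimum at the reactant end of the path, by 4.9 kcal/mol. Going from B3LYP-D3(BJ)/def2-SVP to ωB97M-V/def2-TZVP//B3LYP-D3(BJ)/def2-SVP, in electronic energy in the gas phase, raises the barrier, counted from the minimum at the reactant end of the path, by 3.7 kcal/mol.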